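`CCC[N+:1](=[CH2:3])[B-:5](F)(F)[CH2:4]/[CH:2]=[CH:6]/C`

Start with the drawing: N1 carries a propyl group and is tied by a double bond to C3, a plain methylene end with nothing else on it. The same nitrogen is bonded to boron, B5, and the drawing puts a plus charge on N1 and a minus charge on B5. B5 holds two fluorines and the methylene C4. C4 is joined to C2, and C2 is double-bonded to C6, which carries a methyl group and one hydrogen. So C3 and C6 are the two ends of a chain of six atoms: C3, N1, B5, C4, C2, C6.

Here is the step as drawn: `CCC[N+:1](=[CH2:3])[B-:5](F)(F)[CH2:4]/[CH:2]=[CH:6]/C>>CCC[N:1]([CH2:3][C@@H:6](C)[CH:2]=[CH2:4])[B:5](F)F`.

As drawn, from left to right, this step is a transfer of the allyl group from boron to the imine carbon within the adduct of an allylborane with an imine, over a ring of six, giving an aminoborane.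

Setting the two sides against each other, C6-C3 forms and C4-B5 breaks. C2-C4 rises to a double bond, C6-C2 drops to a single bond, and N1-C3 drops to a single bond as well. The product is drawn with no charge on N1 or B5, boron keeps both fluorines, and C6 carries the methyl group, a vinyl group and C3.

What I want from the calculation is where the top of the climb lies, how high it is, and what the bonds look like there. For what comes, unless something else is named, an energy here is an electronic energy at B3LYP-D3(BJ)/def2-SVP in the gas phase and a barrier is counted from the minimum at the reactant end of the path, and the bond orders are of Wiberg's kind, in the IAO basis.

Where does the transition state lie? The transition state is reached at 48% of the stretch of the path in which the bonds change. At that spot, look at C6-C3 and C4-B5: the point at 48% of the stretch of the path in which the bonds change has an electronic energy at B3LYP-D3(BJ)/def2-SVP in the gas phase of 11.6 kcal/mol above the minimum at the reactant end of the path, with 2.12 Å for C6-C3 (bond order 0.43), 1.94 Å for C4-B5 (0.50).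

How high is the barrier? The calculation gives a barrier of 11.6 kcal/mol in electronic energy above the minimum at the reactant end of the path at B3LYP-D3(BJ)/def2-SVP in the gas phase, with a barrier of 15.8 kcal/mol in electronic energy above the minimum at the reactant end of the path at ωB97M-V/def2-TZVP//B3LYP-D3(BJ)/def2-SVP in the gas phase beside it.

How far have the changing bonds come at the transition state? At the transition state the two forming and breaking bonds stand, on average, at 43% of their change in bond order; under 40% counts as early and over 60% as late, so it is central; the per cent of the stretch measures something else, the place on the way. In the calculation the saddle point is a boat: the six atoms of the ring in which the bonds form and break lie roughly as in the boat form of cyclohexane, not as in its chair form. The path has a single stage.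

Back on the path, look again at C6-C3 and C4-B5: the point at 98% of the stretch of the path in which the bonds change has an electronic energy at B3LYP-D3(BJ)/def2-SVP in the gas phase of 12.3 kcal/mol below the minimum at the reactant end of the path, with 1.60 Å for C6-C3 (bond order 0.93), 2.57 Å for C4-B5 (0.06). The path goes on beyond the point at 98% of that stretch: the energy there is still 10.0 kcal/mol above the minimum at the product end of the path. The step as a whole has a -22.3 kcal/mol reaction energy in electronic energy between the minima at the two ends of the path at B3LYP-D3(BJ)/def2-SVP in the gas phase.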